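`C=[C:9]([C:5](C)=O)[CH:3](N)[NH2:8]`

Which bonds have to be made and broken here? You are looking at C5-N8, C5-C9, C3-N8 and C3-C9, in this reaction: `C=[C:9]([C:5](C)=O)[CH:3](N)[NH2:8]>>C=[C:9]=[CH:3]N.C[C:5](=O)[NH2:8]`. The steps of one class all share one pattern of changing bonds between the same elements; in this step a carbon-nitrogen bond forms, a carbon-carbon bond breaks, a carbon-nitrogen bond breaks and a carbon-carbon single bond becomes a double bond; the members are steps that start from one molecule, taken from two public data sets and computed anew. The class takes in which changing bonds share an atom and leaves out all else in a structure; in size the members go up to 10 non-hydrogen atoms.

What do you have at the start? You have one open-chain molecule, a ketone. C5 is the carbonyl carbon: it bears the oxygen and a methyl group, and it is bonded to C9. C9 bears a methylene group through a carbon-carbon double bond and is bonded to C3 as well. C3 bears one hydrogen and two amino groups, and N8 is the nitrogen of one of them. What changes at these atoms? C5-C9 breaks, C3-N8 breaks, and C5-N8 forms as a new bond between the carbonyl carbon and that nitrogen. C3-C9 rises to a double bond. At the saddle point, C3, N8, C5 and C9 make up a ring of four atoms. What do you get? You get two molecules. One is an allene: C9 now bears two double bonds, and C3 bears a hydrogen and the second amino group. The other is acetamide, in which C5 now bears N8.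

The two barriers told here count from the minimum at the reactant end of the path; in this class one molecule passes through the saddle point; all at B3LYP-D3(BJ)/def2-SVP in the gas phase, the geometries and harmonic frequencies too. The zero-point energy is the vibrational energy left at absolute zero; the saddle point's share less the starting point's is added to the electronic barrier. In electronic energy the barrier is 50.9 kcal/mol, with zero-point energy 48.9 kcal/mol: this step's correction comes to -2.0 kcal/mol. In the 387 steps counted for this class the median correction is -2.6 kcal/mol, four in five from -3.4 kcal/mol to -1.6 kcal/mol; this step's correction lies inside that range. A margin of 1.0 kcal/mol around the electronic barrier less 2.6 kcal/mol took in at least four in five of these steps: keep it for a further step. Tried on this step: 50.9 kcal/mol with 2.6 kcal/mol taken off comes to 48.3 kcal/mol; the calculation gives 48.9 kcal/mol: 0.6 kcal/mol off, inside the margin.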